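The bonds to be made and broken stand in `C[C:4](=[O:5])[C:2](C1CCC1)=[C:10]=[O:8].FC(F)(F)[CH:1]=[O:6]>>C[C:4]1=[C:2](C2CCC2)[C:10](=[O:8])[O:6][C@@H:1](C(F)(F)F)[O:5]1`: O5-C1 and C10-O6 form, and every other change stays within a bond already drawn. As drawn, from left to right, this step is a [4+2] cycloaddition of an alpha-oxoketene with a carbonyl compound to a 1,3-dioxin-4-one.

The alpha-oxoketene `C[C:4](=[O:5])[C:2](=[C:10]=[O:8])C1CCC1` is built around C2, which links a ketone carbon, C4, to a ketene carbon, C10. C4 bears a methyl group and is doubly bonded to O5. C10 is doubly bonded both to C2 and to O8. C2 also bears a cyclobutyl ring of four carbons, attached through one ring carbon, and this ring stands outside the chain of atoms that changes. The carbonyl partner `[O:6]=[CH:1]C(F)(F)F` is an aldehyde: C1 carries one hydrogen and a trifluoromethyl group and is doubly bonded to O6.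

The oxoketene offers the four-atom chain O5, C4, C2, C10, and the aldehyde offers the two-atom unit C1, O6, which bridges the ends of that chain. O5 is joined to C1, and C10 is joined to O6. Along the chain the double bonds shift: O5-C4 drops to a single bond, C4-C2 rises to a double bond, and C2-C10 drops to a single bond. In the aldehyde, C1-O6 drops to a single bond.

The product `C[C:4]1=[C:2](C2CCC2)[C:10](=[O:8])[O:6][C@@H:1](C(F)(F)F)[O:5]1` is new in its six-membered ring of O5, C4, C2, C10, O6 and C1. C1 now bears two ring oxygens beside its hydrogen and trifluoromethyl group, and it is drawn as a stereocentre. C10 is now the carbonyl carbon of a cyclic ester, holding O8, and the methyl group and the cyclobutyl ring sit on the ring's carbon-carbon double bond.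

Both barriers are electronic energies in the gas phase, counted from the complex of the two partners, on geometries from B3LYP-D3(BJ)/def2-SVP. From the separated molecules this step's barrier at M06-2X/def2-TZVP reads 6.6 kcal/mol; they first bind to a complex 6.1 kcal/mol below them, and from that complex the barriers here are counted. Between M06-2X/def2-TZVP and ωB97M-V/def2-TZVP this step's barrier moves by -1.1 kcal/mol: from 12.7 kcal/mol to 11.6 kcal/mol. Eight of ten of the 248 steps of its class computed alike show a move between -1.5 kcal/mol and -0.7 kcal/mol, with a median of -1.1 kcal/mol: this step lies inside that span. What to allow for on a next step of this class computed alike: 0.4 kcal/mol around the barrier at M06-2X/def2-TZVP with the class's median added, as in eight of ten or more of these steps. For this step too the sum came within the allowance: 11.6 kcal/mol, 0.0 kcal/mol from its barrier at ωB97M-V/def2-TZVP; without the median added the miss is 1.1 kcal/mol; this step is one of the 248 steps counted.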